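In `C[Si](C)(C)CN1[CH2:4][CH:6]=[CH:8][CH2:7]1` the reacting atoms C4 and C7 are the two ring carbons bonded to the nitrogen, the one heteroatom of the five-membered ring. That nitrogen bears a trimethylsilylmethyl group, a methylene linking it to a silicon with three methyl groups. C4 carries H4 and a second hydrogen, C7 carries H7 and a second hydrogen, and the remaining ring carbons, C6 and C8, are joined by the double bond. The reaction as drawn is `C[Si](C)(C)CN1[CH2:4][CH:6]=[CH:8][CH2:7]1>>C[Si](C)(C)Cn1[cH:4][cH:6][cH:8][cH:7]1.[H][H]`. The step drawn here, read from left to right, is a loss of dihydrogen from a five-membered ring (a 1,4-elimination across the ring). H4-C4 and C7-H7 break, and H4-H7 forms, giving the dihydrogen molecule `[H][H]`. Within the ring, C6-C8 drops to a single bond, while C4-C6 rises to a double bond and C8-C7 rises to a double bond. New in `C[Si](C)(C)Cn1[cH:4][cH:6][cH:8][cH:7]1` are these two carbon-carbon double bonds, one on each side of the nitrogen, with C4 and C7 each now bearing one hydrogen. Counted from the reactant at its lowest located minimum: electronic energies, gas phase, geometries from B3LYP-D3(BJ)/def2-SVP throughout. 48.4 kcal/mol at M06-2X/def2-TZVP, 47.4 kcal/mol at ωB97M-V/def2-TZVP: this step's barrier moves by -1.0 kcal/mol between the two. In its class the 266 steps computed alike have a median move of -1.1 kcal/mol; between -1.7 kcal/mol and -0.9 kcal/mol fall eight of ten moves: this step lies inside that span. For a next step computed alike expect the barrier at ωB97M-V/def2-TZVP within 0.6 kcal/mol of its barrier at M06-2X/def2-TZVP plus the class's median: in the class itself that held for eight of ten or more of the steps. This step's own barriers, 48.4 kcal/mol at M06-2X/def2-TZVP and 47.4 kcal/mol at ωB97M-V/def2-TZVP, differ by 1.0 kcal/mol; counting the median in, the sum is 47.3 kcal/mol, the distance 0.1 kcal/mol: within the allowance. This step is one of the 266 steps counted.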